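`C/[CH:3]=[CH:7]/[CH2:4][O:2][c:1]1cc[c:9](-c2ccoc2)[cH:11][cH:6]1`

Start with the ether as drawn. O2 ties the ring carbon C1 to the methylene C4 of a four-carbon chain. C4 is bonded to C7, C7 is double-bonded to C3, and C3 carries the methyl group. C6, next to C1 on the ring, carries only a hydrogen, and C9, opposite C1, carries the furan ring.

The drawn change runs from this ether to a ring ketone: `C/[CH:3]=[CH:7]/[CH2:4][O:2][c:1]1cc[c:9](-c2ccoc2)[cH:11][cH:6]1>>C[C@H:3]([CH:7]=[CH2:4])[C@@H:6]1[C:1](=[O:2])C=C[C:9](c2ccoc2)=[CH:11]1`.

As drawn, from left to right, this step is a Claisen-type [3,3]-sigmatropic rearrangement of an allyl vinyl or allyl aryl ether, sulfide or amine.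

Reading the drawing, C6-C3 forms and O2-C4 breaks. C1-O2 rises to a double bond, C4-C7 rises to a double bond, and C7-C3 drops to a single bond. C3 then carries the methyl group, a vinyl group and the ring, and C6 has become a saturated ring carbon. The transition state in question is a boat, with the six atoms of the reacting ring lying roughly as in the boat form of cyclohexane.

The forecaster reasoned that a chair arrangement would stagger the two reacting fragments. It reasoned that the boat would bring eclipsing and poorer overlap. It expected this path to cost more than the chair. The methyl group on C3 should push the barrier higher still.

The forecaster reasoned that trading a carbon-oxygen bond for a carbonyl and a carbon-carbon bond would normally be strongly downhill. It argued that giving up the benzene ring would nearly cancel this. The ketone should end uphill from the ether.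

Unless the sentence names something else, read every energy as electronic energy at ωB97M-V/def2-TZVP on geometries from B3LYP-D3(BJ)/def2-SVP in the gas phase and every barrier as measured from the reactant at its lowest located minimum.

For the climb itself, the calculation finds a barrier that comes to 43.1 kcal/mol in electronic energy above the reactant at its lowest located minimum at ωB97M-V/def2-TZVP//B3LYP-D3(BJ)/def2-SVP in the gas phase.

The blind forecast of 37.0 kcal/mol for the barrier in electronic energy above the reactant at its lowest located minimum at ωB97M-V/def2-TZVP//B3LYP-D3(BJ)/def2-SVP in the gas phase came out 6.1 kcal/mol too low.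

Zero-point energy is the vibrational energy a molecule keeps even in its lowest state. Counting it, the step has a barrier that comes to 41.0 kcal/mol in electronic energy with zero-point energy above the reactant at its lowest located minimum at ωB97M-V/def2-TZVP//B3LYP-D3(BJ)/def2-SVP in the gas phase.

Enthalpy comes next, with a barrier that comes to 40.9 kcal/mol in enthalpy above the reactant at its lowest located minimum at ωB97M-V/def2-TZVP//B3LYP-D3(BJ)/def2-SVP in the gas phase.

Free energy then gives a barrier that comes to 42.0 kcal/mol in free energy (harmonic, 1 atm) above the reactant at its lowest located minimum at ωB97M-V/def2-TZVP//B3LYP-D3(BJ)/def2-SVP in the gas phase.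

Handling the low modes separately, the step shows a barrier that comes to 41.6 kcal/mol in free energy (low modes after Grimme, 1 atm) above the reactant at its lowest located minimum at ωB97M-V/def2-TZVP//B3LYP-D3(BJ)/def2-SVP in the gas phase.

A change of standard state brings a barrier that comes to 42.0 kcal/mol in free energy (harmonic, 1 M) above the reactant at its lowest located minimum at ωB97M-V/def2-TZVP//B3LYP-D3(BJ)/def2-SVP in the gas phase.

With both changes in place, the step has a barrier that comes to 41.6 kcal/mol in free energy (low modes after Grimme, 1 M) above the reactant at its lowest located minimum at ωB97M-V/def2-TZVP//B3LYP-D3(BJ)/def2-SVP in the gas phase.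

The path shows a 14.2 kcal/mol reaction energy in electronic energy between the minima at the two ends of the path at B3LYP-D3(BJ)/def2-SVP in the gas phase.

The path ends with an 11.7 kcal/mol reaction energy in electronic energy between the minima at the two ends of the path at ωB97M-V/def2-TZVP//B3LYP-D3(BJ)/def2-SVP in the gas phase.

The step has a 10.8 kcal/mol reaction energy in electronic energy between the reactant and the product, each at its lowest located minimum at ωB97M-V/def2-TZVP//B3LYP-D3(BJ)/def2-SVP in the gas phase.

The blind forecast of 4.0 kcal/mol for the reaction energy in electronic energy between the reactant and the product, each at its lowest located minimum at ωB97M-V/def2-TZVP//B3LYP-D3(BJ)/def2-SVP in the gas phase came out 6.8 kcal/mol too low.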